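We begin at the reactant end of the path, where every ring bond stands as drawn on the left of the arrow: `COC(=O)[c:3]1[n:4][n:1][n:2](-c2cccc(Cl)c2)[n:5]1>>COC(=O)[C:3]#[N+:5][N-:2]c1cccc(Cl)c1.[N:4]#[N:1]`. As drawn, from left to right, this step is a loss of dinitrogen from a 2,5-disubstituted tetrazole to a nitrile imine.

Let us read the left side slowly. It holds a five-membered ring of four nitrogens and one carbon. Going round from C3 we meet N4, N1, N2 and N5, and then C3 again. The methyl ester group stands on C3 and the chlorophenyl ring stands on N2, with the chlorine meta to the ring nitrogen.

Now the right side. The ring is gone. Two bonds break: C3-N4 and N2-N1. N4 gives up C3, N1 gives up N2, and the pair stay bonded to each other as dinitrogen. What remains is an open chain of C3, N5 and N2. N5 stays bonded to both of its old neighbours. The drawing has a triple bond between C3 and N5, a plus on N5 and a minus on N2. The ester group stays on C3, and the chlorophenyl ring stays on N2.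

We follow the two breaking bonds by length and by bond order, and by bond order is meant the Wiberg bond order in the IAO basis. The level is B3LYP-D3(BJ)/def2-SVP in the gas phase and the energies are given in electronic energy, unless something else is named; a barrier is counted from the minimum at the reactant end of the path.

Let us walk along the path with our eyes on N2-N1 and C3-N4: at 50% of the stretch of the path in which the bonds change the electronic energy at B3LYP-D3(BJ)/def2-SVP in the gas phase is 26.3 kcal/mol above the minimum at the reactant end of the path, with C3-N4 at 1.39 Å (bond order 1.11), N2-N1 at 2.27 Å (0.34).

Do these two bonds change at once, or one after the other? Along the path C3-N4 lags behind N2-N1. Each bond has its own place on the stretch: N2-N1 is half changed at 24% of the stretch of the path in which the bonds change. For the other one, C3-N4 is half changed at 66% of that stretch. The path runs in two stages through a single transition state, with no minimum between them.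

Where does the transition state lie? The transition state comes at 71% of the stretch of the path in which the bonds change. The two breaking bonds have made 73% of their change in bond order at the transition state, on average: by that measure (under 40% early, over 60% late) it is late; where it lies on the way, in per cent of the stretch, is another measure.

At this saddle point the calculation has a barrier in electronic energy above the minimum at the reactant end of the path at B3LYP-D3(BJ)/def2-SVP in the gas phase that comes to 34.9 kcal/mol. Right beside it stands a barrier in electronic energy above the minimum at the reactant end of the path at ωB97M-V/def2-TZVP//B3LYP-D3(BJ)/def2-SVP in the gas phase that comes to 43.8 kcal/mol.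

We move on and look again at C3-N4 and N2-N1: at 75% of the stretch of the path in which the bonds change the electronic energy at B3LYP-D3(BJ)/def2-SVP in the gas phase is 34.4 kcal/mol above the minimum at the reactant end of the path, with C3-N4 at 1.88 Å (bond order 0.38), N2-N1 at 2.39 Å (0.17).

The point at 75% of that stretch is not the path's end: its energy stands 20.4 kcal/mol above the minimum at the product end of the path. The calculation gives a 14.0 kcal/mol reaction energy in electronic energy between the minima at the two ends of the path at B3LYP-D3(BJ)/def2-SVP in the gas phase.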